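`C[C:7](C)=[S+:2][O-:3].c1ccc([C:4]#[CH:8])nc1`

Two methyl groups sit on C7 of `C[C:7](C)=[S+:2][O-:3]`. C7 is doubly bonded to S2, which carries a formal positive charge and a single bond to O3, and O3 carries a formal negative charge. In `[CH:8]#[C:4]c1ccccn1` a pyridine ring sits on C4 through the ring carbon next to the nitrogen, and C8, at the other end of the triple bond, carries one hydrogen. The whole reaction as drawn is `C[C:7](C)=[S+:2][O-:3].c1ccc([C:4]#[CH:8])nc1>>C[C:7]1(C)[S:2][O:3][CH:8]=[C:4]1c1ccccn1`.

Which atoms of the two molecules become joined? Reading the labels across the arrow, C7 ends up bonded to C4, and O3 ends up bonded to C8. The carbon with the two methyl groups meets the carbon with the pyridine ring, and the oxygen meets the carbon with the hydrogen. Two new bonds form in this one step, and they join the two ends of the chain C7, S2, O3 to the two ends of the triple bond.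

What becomes of the bonds already there? C7-S2 drops to a single bond. C4-C8 goes from triple to double. S2-O3 is drawn as a single bond on both sides of the arrow. The formal charges on S2 and O3 are gone in the product.

Is anything lost on the way? Every atom of both molecules stands in the product. The hydrogen stays on C8, both methyl groups stay on C7, and the pyridine ring stays on C4.

What does the product look like? `C[C:7]1(C)[S:2][O:3][CH:8]=[C:4]1c1ccccn1` holds a five-membered ring running C7, S2, O3, C8, C4 and back to C7, and its one double bond is C4-C8. At the saddle point the reacting atoms form a ring of five atoms.

No structure was relaxed in a solvent: each number there rests on single points at the gas-phase geometries and is set against the gas phase; energies are electronic, at B3LYP-D3(BJ)/def2-SVP, the barrier counted from the complex of the two partners; 0.5 kcal/mol or less counts as about the same.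

The calculation gives this step a barrier of 20.3 kcal/mol in the gas phase.

In acetonitrile the conductor-like model raises the barrier by 1.1 kcal/mol and SMD raises it by 0.8 kcal/mol.

In toluene the conductor-like model raises the barrier by 0.6 kcal/mol and SMD raises it by 0.8 kcal/mol.

Acetonitrile and toluene leave the barrier about where the other does, 0.5 kcal/mol apart, both in the conductor-like model.

Charges are IAO charges.

The labelled atoms are C7, S2 and O3 of `C[C:7](C)=[S+:2][O-:3]` and C4 and C8 of `[CH:8]#[C:4]c1ccccn1`; at them C7-C4 and O3-C8 form, C7-S2 drops to a single bond and the triple bond C4-C8 becomes a double bond.

The labelled atoms bear 0.49 e less charge, whatever its sign, at the transition state than at the reactant end of the path.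

Of every 100 steps computed alike whose labelled atoms bear over 0.10 e less charge, signs aside, at the transition state, acetonitrile in the conductor-like model lowers the barrier in 30, leaves it about the same in 35 and raises it in 35: this step is one of the 35 with the higher barrier; in SMD acetonitrile raises this step's barrier. The def2-SVP basis is too small for the bonds of oxidised sulfur. B3LYP-D3(BJ)/def2-SVP puts this step's gas-phase barrier too low: on the same geometries ωB97M-V/def2-TZVP gives 28.5 kcal/mol.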